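`N#CC[N:2]=[N+:8]=[N-:9].C1CC1[CH:7]=[CH2:4]`

Two bonds have to be made: N2-C7 forms and N9-C4 forms. Nothing is broken outright. The two molecules that meet are the azide `N#CC[N:2]=[N+:8]=[N-:9]` and the alkene `C1CC1[CH:7]=[CH2:4]`, and what comes out of them is `N#CC[N:2]1[N:8]=[N:9][CH2:4][C@H:7]1C1CC1`.

What can be read off the drawings? In the azide, N2 carries the cyanomethyl group and is joined to N8, which is joined in turn to the terminal N9. In the alkene, C7 carries the cyclopropyl ring and C4 is the methylene end. N2 goes to the substituted carbon and N9 to the methylene carbon. In the product C7-C4 drops to a single bond, N2-N8 drops to a single bond as well, and N8 and N9 remain doubly bonded as drawn. The new ring of the product holds three nitrogen atoms and two carbon atoms, and the cyclopropyl ring and the cyano group pass through untouched.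

What is the shape at the saddle point? The reacting atoms N2, N8, N9, C4 and C7 form a ring of five atoms there.

That leaves the open questions. Does the path pass through one stage or several? Where on it does the transition state lie? How high is the barrier? And where do the two new bonds stand near each end of the path?

On the number of stages, the path has a single stage.

Two conventions are needed for what comes next. For the energies, barriers are counted from the complex of the two partners; unless something else is named they are given in electronic energy, in the gas phase, at B3LYP-D3(BJ)/def2-SVP. For the state of each bond, the bond orders are of Wiberg's kind, in the IAO basis.

Now to the reactant end, where the thing to look at is the distance from each azide terminus to its carbon. In the calculation, at 2% of the stretch of the path in which the bonds change the electronic energy at B3LYP-D3(BJ)/def2-SVP in the gas phase is 8.6 kcal/mol above the complex of the two partners, with N2-C7 at 2.59 Å (bond order 0.05), N9-C4 at 2.59 Å (0.06).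

Where is the top of the path? The calculation finds that the transition state lies at 42% of the stretch of the path in which the bonds change, and judged by how far the bond changes have come, the transition state is early.

How high is that top? The path's own level has a barrier in electronic energy above the complex of the two partners at B3LYP-D3(BJ)/def2-SVP in the gas phase that comes to 16.9 kcal/mol. A single-point energy on the same geometries yields a barrier in electronic energy above the complex of the two partners at ωB97M-V/def2-TZVP//B3LYP-D3(BJ)/def2-SVP in the gas phase that comes to 21.8 kcal/mol.

How far along does each new bond reach the midpoint of its change? For the bond to the substituted carbon, N2-C7 is half changed at 60% of the stretch of the path in which the bonds change. For the bond to the methylene carbon, N9-C4 is half changed at 50% of that stretch.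

Beyond the top, the same two contacts are again what to look at, now on the product side, along with the energy that goes with them. Computed there, at 74% of the stretch of the path in which the bonds change the electronic energy at B3LYP-D3(BJ)/def2-SVP in the gas phase is 4.5 kcal/mol above the complex of the two partners, with N2-C7 at 1.94 Å (bond order 0.63), N9-C4 at 1.71 Å (0.82).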